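Read the two partners as drawn. The sulfide `C=C[S:3]CC` has its sulfur, S3, placed between a vinyl group and an ethyl group. The peracid `C[C:1](=[O:8])[O:4][OH:5]` has a methyl group on the carbonyl carbon C1, which carries the carbonyl oxygen O8 and the inner peroxide oxygen O4. O4 is joined to the outer oxygen O5, and O5 holds the hydrogen H5. The products are the sulfoxide `C=C[S@@:3](=[O:5])CC` and acetic acid `C[C:1](=[O:4])[OH:8]`. Four bonds are redrawn: S3-O5 forms, O5-O4 breaks, O5-H5 breaks, and H5-O8 forms. The labelled equation is `C=C[S:3]CC.C[C:1](=[O:8])[O:4][OH:5]>>C=C[S@:3](CC)=[O:5].C[C:1]([OH:8])=[O:4]`.

What would one expect from these drawings alone? The forecaster pictured the sulfur lone pair attacking O5 while the peroxide bond gives way. The forecaster reasoned that the ethyl group should help the sulfur as a nucleophile, while the vinyl group should take some lone-pair density away from it. The barrier was therefore expected to sit a little above that of a sulfide with two alkyl groups. The forecaster argued that a weak peroxide bond is traded for a strong sulfur-oxygen bond, so the transition state should come early. It reasoned that the proton should move only once charge has built up on O5, which would need the peroxide bond to be giving way already. The forecaster concluded that O5-O4 would change before O5-H5, and that the path would run in two stages, oxygen transfer and then the proton settling on O8.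

Now the computed path, walked from the reactant end. Two conventions come with it: barriers are counted from the complex of the two partners; unless something else is named they are given in electronic energy, in the gas phase, at B3LYP-D3(BJ)/def2-SVP, and bond orders are Wiberg bond orders in the IAO basis.

At the start of the stretch, look at where O5 stands relative to sulfur and where H5 stands relative to its two oxygens: at 1% of the stretch of the path in which the bonds change the electronic energy at B3LYP-D3(BJ)/def2-SVP in the gas phase is 5.7 kcal/mol above the complex of the two partners, with S3-O5 at 2.57 Å (bond order 0.06), H5-O8 at 1.80 Å (0.09), O5-H5 at 0.99 Å (0.75), O5-O4 at 1.46 Å (0.91).

Where is the top of the hill? In the calculation, the transition state comes at 48% of the stretch of the path in which the bonds change. The climb to that point comes out as a barrier of 14.3 kcal/mol in electronic energy above the complex of the two partners at B3LYP-D3(BJ)/def2-SVP in the gas phase. With the second functional on the same geometries the result is a barrier of 21.2 kcal/mol in electronic energy above the complex of the two partners at ωB97M-V/def2-TZVP//B3LYP-D3(BJ)/def2-SVP in the gas phase. On the height: the blind forecast of 14.0 kcal/mol for the barrier in electronic energy above the complex of the two partners at B3LYP-D3(BJ)/def2-SVP in the gas phase was 0.3 kcal/mol too low, which counts as a hit. As for the position of the saddle point, the blind forecast that the transition state would be early holds: judged by how far the bond changes have come, the transition state is early.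

Past the top, the thing to watch is the proton. Is H5 still with O5 while the oxygen is being handed to sulfur? Beyond the saddle point, at 74% of the stretch of the path in which the bonds change the electronic energy at B3LYP-D3(BJ)/def2-SVP in the gas phase is 10.0 kcal/mol above the complex of the two partners, with S3-O5 at 1.84 Å (bond order 0.75), H5-O8 at 1.54 Å (0.23), O5-H5 at 1.06 Å (0.63), O5-O4 at 2.11 Å (0.21).

The sequence of the bond changes can be put on one scale for the peroxide bond and the proton's old bond. For the peroxide bond, O5-O4 reaches half of its change at 46% of the stretch of the path in which the bonds change. For the bond that holds the proton, O5-H5 reaches half of its change at 89% of that stretch. The proton's two bonds can be asked about as a pair: along the path H5-O8 and O5-H5 change together. The blind forecast that O5-O4 would change before O5-H5 along the path holds: along the path O5-H5 lags behind O5-O4.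

That leaves the shape of the path as a whole, where the forecast that the path would run in two stages does not hold: the path has a single stage.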